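In the reaction `C1CCCCC1NC(C1=C([CH:2]=[CH2:8])CO[C@H]1c1ccc(OC)cc1)=O.Fc1ccc([C:1]#[N+:9][O-:7])cc1>>c1([C@@H]2OCC([C@H:2]3[O:7][N:9]=[C:1](c4ccc(cc4)F)[CH2:8]3)=C2C(NC2CCCCC2)=O)ccc(cc1)OC`, which pair of atoms stands closer at the saddle point, C8 and C1 or C2 and O7? This is a cycloaddition of a nitrile oxide to a terminal alkene.

Begin with the drawn structures. In the substrate, C2 and C8 make up the vinyl group. C8 is a terminal methylene, and C2 carries one hydrogen and is attached to a carbon of the five-membered oxygen ring. That ring carbon is double-bonded to its neighbour, which bears the cyclohexyl amide group, so one single bond separates the double bonds of the substrate. The remaining ring positions are the ring oxygen, a methylene group and a carbon bearing the para-methoxyphenyl group. In the nitrile oxide, C1 carries the fluorophenyl ring and is drawn triple-bonded to N9, which has a positive formal charge, and O7 has a negative formal charge.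

Between the drawn sides, C8-C1 forms and C2-O7 forms. C8-C2 becomes a single bond. C1-N9 is drawn triple on the left and double on the right. The product holds a new five-membered ring with one nitrogen and one oxygen in it, attached to the oxygen ring of the substrate.

The ends of the vinyl group differ: C8 bears only hydrogens, and C2 bears the ring. Does that difference appear in the forming bonds at the saddle point? In which direction has charge moved between the partners? A neural network potential named OrbMol v2 gave the coordinates and energies. The potential was built to copy ωB97M-V with def2-TZVPD. Geometries and energies both include a correction from a small network trained on similar steps at the potential's target DFT level.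

The saddle point shows 2.14 Å for C8-C1 and 2.35 Å for C2-O7 in the transition state. For comparison, the closed ring has C8-C1 at 1.50 Å in the path's last minimum and C2-O7 at 1.45 Å at the path's product end.

How much bonding is present at the saddle point? For this question, charges and Wiberg bond orders stem from GFN2-xTB. The forming bonds appear with C8-C1 with a bond order of 0.29 at the transition state and C2-O7 with a bond order of 0.16. And what of the bonds inside the partners? The calculation finds C8-C2 with a bond order of 1.61, C1-N9 with a bond order of 2.04 and N9-O7 with a bond order of 1.39.

Between the partners, the substrate has given up electron density at the transition state, and the fluorophenyl nitrile oxide has taken up electron density at the transition state.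

What remains is the energy. Counting starts at the partners' complex, with gas-phase electronic energy. How high is the climb? The step has a barrier that comes to 20.0 kcal/mol. The barrier starts from a single arrangement and conformer of the partners, and a lower one is not ruled out.

Where does the step finish? The calculation assigns it a reaction energy that comes to -41.1 kcal/mol from start to end of the path.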